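Question: for the cycloaddition `Cl[c:4]1o[cH:2][cH:5][cH:1]1.O=C/[CH:8]=[CH:6]/Cl>>O=C[C@@H:8]1[C@H:2]2O[C@:4](Cl)([CH:1]=[CH:5]2)[C@H:6]1Cl`, how far does the computed barrier depend on the level at which the energy is evaluated?

Two new bonds have to be made, C4-C6 and C2-C8, and as drawn no bond is broken outright. The ring compound `Cl[c:4]1o[cH:2][cH:5][cH:1]1` supplies C4, which bears a chlorine, and C2, the other carbon next to the ring oxygen. The aldehyde `O=C/[CH:8]=[CH:6]/Cl` supplies C6, which bears its chlorine, and C8, which bears the formyl group. Within the five-membered ring, C4-C1 drops to a single bond and C5-C2 drops to a single bond, while C1-C5 rises to a double bond. In the aldehyde partner, C6-C8 drops to a single bond. The outcome is the oxygen-bridged bicycle `O=C[C@@H:8]1[C@H:2]2O[C@:4](Cl)([CH:1]=[CH:5]2)[C@H:6]1Cl`, in which C4 keeps its chlorine at a bridgehead. At the saddle point the reacting atoms form a ring of six atoms; its shape is endo, with the formyl group s-cis to the reacting double bond beside it.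

The saddle point and the minima on both sides were optimised at B3LYP-D3(BJ)/def2-SVP in the gas phase. The two other levels are single points on those optimised structures. What does going to each of them do to the barrier? How high is the barrier at each? What is the energy of reaction at each?

A convention comes before any energy: unless something else is named, an energy here is an electronic energy at B3LYP-D3(BJ)/def2-SVP in the gas phase, and a barrier is counted from the separated molecules.

The shifts are taken with the basis set changed, then with the other method. For the former, set against B3LYP-D3(BJ)/def2-SVP, B3LYP-D3(BJ)/def2-TZVP//B3LYP-D3(BJ)/def2-SVP raises the barrier, counted from the separated molecules, by 4.7 kcal/mol, both in electronic energy in the gas phase. For the latter, set against B3LYP-D3(BJ)/def2-SVP, M06-2X/6-311+G(d,p)//B3LYP-D3(BJ)/def2-SVP moves the barrier, counted from the separated molecules, by 0.8 kcal/mol, which counts as about the same, both in electronic energy in the gas phase.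

Now the barriers themselves, in the same order of levels: the barrier in electronic energy above the separated molecules in the gas phase, always with the saddle point and the minima on both sides as optimised at B3LYP-D3(BJ)/def2-SVP, comes to 16.9 kcal/mol at B3LYP-D3(BJ)/def2-SVP, 21.6 kcal/mol at B3LYP-D3(BJ)/def2-TZVP and 17.8 kcal/mol at M06-2X/6-311+G(d,p).

The reaction energies remain. At the geometry's own level the calculation finds a -7.6 kcal/mol reaction energy in electronic energy between the separate, relaxed molecules of the two sides at B3LYP-D3(BJ)/def2-SVP in the gas phase. Next comes a -2.4 kcal/mol reaction energy in electronic energy between the separate, relaxed molecules of the two sides at B3LYP-D3(BJ)/def2-TZVP//B3LYP-D3(BJ)/def2-SVP in the gas phase. The third value is a -13.3 kcal/mol reaction energy in electronic energy between the separate, relaxed molecules of the two sides at M06-2X/6-311+G(d,p)//B3LYP-D3(BJ)/def2-SVP in the gas phase.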